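Here is the step on the board today: `CC(C)(c1ccc(F)cc1)[C:1]#[CH:3].Cl[B:6](Cl)[Cl:4]>>CC(C)(c1ccc(F)cc1)/[C:1](=[CH:3]/[B:6](Cl)Cl)[Cl:4]`. What sits at the reacting atoms of the alkyne? C3 is the terminal carbon and carries one hydrogen; C1 carries a carbon that bears two methyl groups and a para-fluorophenyl ring. And the partner? That is boron trichloride, with B6 bound to three chlorines, one of them labelled Cl4. The step drawn here, read from left to right, is a haloboration of an alkyne, boron and the halogen adding to one side over four centres.

Now walk across the arrow with me. How many molecules do you find on the right? One: the alkyne and boron trichloride have become a single alkene, and no atom has been lost on the way. Which bonds are new on the product side? There are two of them, C3-B6 and C1-Cl4. Which bond is gone? B6-Cl4, the link between boron and the chlorine that passes to C1. What has happened between the two alkyne carbons? C3-C1 is a triple bond on the left and a double bond on the right.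

What does each end of that double bond carry in the product? At C3 you find the hydrogen and the dichloroboryl group, with B6 at its centre. At C1 you find Cl4 and the carbon with its two methyl groups and its ring. Does the drawing also fix the arrangement across the double bond? Yes: Cl4 and B6 stand cis to each other.

All energies are electronic energies in the gas phase; one set of geometries, optimised at B3LYP-D3(BJ)/def2-SVP, serves both levels; a reaction energy is the difference between the separate, relaxed molecules of the two sides. From M06-2X/def2-TZVP to ωB97M-V/def2-TZVP this step's reaction energy goes from -18.0 kcal/mol to -19.5 kcal/mol; the shift is -1.5 kcal/mol. In this class, with 87 steps counted, the median shift is -1.3 kcal/mol and eight of ten fall between -1.8 kcal/mol and -0.6 kcal/mol; this step, one of those counted, lies inside that span. On a further step of the class, take 1.3 kcal/mol off its reaction energy at M06-2X/def2-TZVP to estimate the one at ωB97M-V/def2-TZVP; 0.7 kcal/mol is the margin, as far as that span reaches from the median; the margin is on the shift between the two levels alone, not on how accurate either level is; 0.7 kcal/mol of margin on a median of 1.3 kcal/mol is more than half: what carries to a further step is the direction of the shift more than its size. Worked on this step, -18.0 kcal/mol less 1.3 kcal/mol makes -19.3 kcal/mol; at ωB97M-V/def2-TZVP the calculation gives -19.5 kcal/mol, 0.2 kcal/mol away, inside the margin; the rule aside, 1.5 kcal/mol separates the value at M06-2X/def2-TZVP from the value at ωB97M-V/def2-TZVP.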